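Which bonds have to be made, and which broken, between the labelled atoms of `Cl[C:3]#[N+:5][N-:2]c1ccccc1.NC(=O)[CH:8]=[CH2:1]>>NC(=O)[C@H:8]1[C:3](Cl)=[N:5][N:2](c2ccccc2)[CH2:1]1`? The step drawn here, read from left to right, is a 1,3-dipolar cycloaddition of a nitrile imine to an alkene.

Start with what stands on the left of the arrow, and ask what sits on each reacting atom. The nitrile imine `Cl[C:3]#[N+:5][N-:2]c1ccccc1` has a chain of three reacting atoms: C3, then N5, then N2. C3 carries a chlorine atom and is joined to N5 by a triple bond as drawn. N5 carries the formal positive charge and has no substituent of its own. N2 carries the formal negative charge, and a phenyl group sits on it. The partner is acrylamide, `[CH2:1]=[CH:8]C(N)=O`. Its double bond runs between C8 and C1. C8 has one hydrogen and bears the carboxamide group, while C1 is a methylene end with two hydrogens and no other group.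

Now the bonds. How many new ones do you have to draw? Two: C3-C8 forms, and N2-C1 forms. Look at which ends meet: the carbon with the chlorine goes to the carbon with the carboxamide group, and the nitrogen with the phenyl group goes to the methylene end. What breaks? As drawn, no bond between these atoms is lost outright. C8-C1 drops to a single bond. N5-N2 is drawn as a single bond on both sides of the arrow. The carbon-nitrogen triple bond of the left partner appears as a double bond on the right, and the two formal charges are gone. No bond of the carboxamide group or of the phenyl ring changes as drawn, and the chlorine stays on its carbon.

What do you end up with? The product is `NC(=O)[C@@H:8]1[CH2:1][N:2](c2ccccc2)[N:5]=[C:3]1Cl`. Walk around its ring and count: C8, C3, N5, N2, C1, five atoms, with two adjacent nitrogens. The chlorine sits on C3, which is double-bonded to N5. The phenyl group sits on N2. C1 is now a ring methylene between N2 and C8. C8 keeps its hydrogen and its carboxamide group, and it is drawn as a stereocentre with one configuration.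

A bond's progress is the share made of its change in Wiberg bond order from end to end of the path; the energies, electronic, in the gas phase, at B3LYP-D3(BJ)/def2-SVP, count from the complex of the two partners. The step has a barrier of 5.5 kcal/mol and a reaction energy of -62.6 kcal/mol. The saddle point in numbers: C3-C8 2.39 Å (bond order 0.19) and N2-C1 2.42 Å (bond order 0.19). 20%: so far, on the mean, the two forming bonds have come at the saddle point; over 273 steps of the class, computed alike, the median is 23%, and the middle eight tenths run from 19% to 26%: this step lies at the lower edge of that span, within a point of its end. These steps split at their median reaction energy, -56.0 kcal/mol: the more downhill half has its saddle points at a median of 22%, the other half at 25%: in this class the bonds have come less far at the saddle points of the more downhill steps; this step is of the more downhill half. Beside two other classes computed alike, from the most downhill on, each with its median reaction energy and the median of how far the bonds have come at its saddle points: this step's class, 273 steps: -56.0 kcal/mol, 23%; a transfer of two hydrogens from an amine borane to an imine, 36 steps: -19.1 kcal/mol, 38%; a loss of carbon dioxide from a 1,3,4-oxathiazol-2-one to a nitrile sulfide, 44 steps: +8.6 kcal/mol, 62%. In this step's class the bonds have come within 4 points of the class's median in eight of ten or more of the steps: so much to allow for on a next step of the class; less far the more downhill that next step is.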